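Notes to self on the bromofuran cycloaddition. What the forecaster could see: the two drawn reactants, the drawn product, the list of bonds that change, and the level and medium asked for. What it could not see: any number from the calculation. The whole step is `Br[c:5]1[cH:9][cH:7]o[cH:4]1.CO/[CH:6]=[CH:1]/C#N>>CO[C@H:6]1[C@@H:7]2O[C@@H:4]([C:5](Br)=[CH:9]2)[C@@H:1]1C#N`. To fix the names, partner A is `Br[c:5]1[cH:9][cH:7]o[cH:4]1`, which bears C4, C5, C7 and C9, and partner B is `CO/[CH:6]=[CH:1]/C#N`, which bears C1 and C6. Reading the drawing only: partner A is a five-membered ring holding one oxygen, with bromine on C5, and C4 and C7 are the two ring carbons next to that oxygen. Partner B is an alkene with a methoxy group on C6 and a cyano group on C1. C7-C6 forms and C4-C1 forms, so a new six-membered carbon ring closes with the oxygen left as a bridge across it. C6-C1 drops to a single bond.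

Now the forecast, retold briefly. The forecaster reasoned that the main cost of the step would be the ring stabilisation that partner A has to surrender. It mistakenly thought the cyano group would make C1 poor in electrons, and that the methoxy group would feed electrons into C6; in fact the two groups make C6 the electron-poor end and C1 the electron-rich one. The forecaster pictured C4 and C7 as the nucleophilic ends of partner A, and from its mistaken view of partner B it expected the C4 to C1 contact to be the dominant interaction. The C4-C1 distance should therefore be the tighter one at the saddle point, and C7-C6 was expected to stay clearly stretched. The forecaster argued that bromine would pull electrons out of partner A and push the barrier up somewhat, and that the methoxy group would blunt the help of the cyano group. On the position along the coordinate the forecaster guessed central.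

On to the computed saddle point, which is exo and has the reacting atoms in a ring of six. It carries a single imaginary frequency of 573i cm-1, and along the path the bonds change in one stage. The optimised structure has C7-C6 measuring 1.99 Å at the transition state. For this bond, the forecast of 2.50 Å for C7-C6 came out 0.51 Å too long. The other new bond comes out as C4-C1 measuring 2.17 Å. The forecast of 2.12 Å for C4-C1 came out 0.05 Å too short, which counts as a hit. The guess that C4-C1 would be the tighter contact did not hold, though, as C7-C6 is the shorter one.

Next question: how far have the two new bonds come? A convention before that: the bond orders are of Wiberg's kind, in the IAO basis and the charges are IAO charges, at B3LYP-D3(BJ)/def2-SVP. In the calculation C7-C6 has made 55% of its change in bond order at the transition state, and C4-C1 has made 43% of its change in bond order. Also worth noting down, on average the two forming bonds stand at 49% of their change in bond order. As to where the saddle point lies, the blind forecast that the transition state would be central holds: the transition state is central.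

Charge flow between the fragments is the next entry: partner A has given up 0.13 e of charge at the transition state.

Finally the energies. Convention for these: energies are given in electronic energy at ωB97M-V/def2-TZVP//B3LYP-D3(BJ)/def2-SVP in the gas phase, unless something else is named, and a barrier is counted from the separated molecules. At the geometry level the split of the climb is available: the 25.1 kcal/mol of electronic energy to distort partner A, the 20.0 kcal/mol of electronic energy to distort partner B and the electronic interaction energy of -21.3 kcal/mol between them add up to the barrier of 23.8 kcal/mol in electronic energy above the separated molecules at B3LYP-D3(BJ)/def2-SVP in the gas phase. The product side shows a reaction energy in electronic energy between the separate, relaxed molecules of the two sides at ωB97M-V/def2-TZVP//B3LYP-D3(BJ)/def2-SVP in the gas phase that comes to -10.0 kcal/mol. The number to keep for the climb is a barrier of 26.3 kcal/mol in electronic energy above the separated molecules at ωB97M-V/def2-TZVP//B3LYP-D3(BJ)/def2-SVP in the gas phase. Against that value, the blind forecast of 22.0 kcal/mol for the barrier in electronic energy above the separated molecules at ωB97M-V/def2-TZVP//B3LYP-D3(BJ)/def2-SVP in the gas phase came out 4.3 kcal/mol too low.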